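`C[CH2:9][OH:8].c1cncc(C[CH:3]=[O:4])c1>>C[CH:9]=[O:8].c1cncc(C[CH2:3][OH:4])c1`

`C[CH2:9][OH:8].C1COC(C[CH:3]=[O:4])O1>>C[CH:9]=[O:8].C1COC(C[CH2:3][OH:4])O1`

Each of the two reactions drawn here, read from left to right, is an uncatalysed transfer of two hydrogens from an alcohol to a carbonyl group.

The 3-pyridyl member and the 1,3-dioxolan-2-yl member start from the same partner, ethanol, and their aldehydes share the same reacting end: a carbonyl carbon C3, double-bonded to O4, carrying one hydrogen and joined to a methylene carbon. In ethanol, C9 carries the oxygen O8 and a methyl group; O8 bears the hydrogen H8, and C9 bears the hydrogen H9. The same bonds change in both members. Two bonds form: H9-C3, which puts a hydrogen on the carbonyl carbon, and H8-O4, which puts a hydrogen on the carbonyl oxygen. Two bonds break: H9-C9 and O8-H8. C9-O8 rises to a double bond, and C3-O4 drops to a single bond. The one group that differs hangs on the methylene carbon, which stands between that group and C3. In the 3-pyridyl member it is a pyridine ring, attached at its three position. In the 1,3-dioxolan-2-yl member it is a five-membered ring with two oxygens, attached through the carbon between them. The products are acetaldehyde and, from each aldehyde, a primary alcohol that keeps its group.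

The geometries come from B3LYP-D3(BJ)/def2-SVP for both levels; two barriers that lie 1.0 kcal/mol or less apart count as too close to call; electronic energy and the gas phase apply to every barrier here; the zero of both barriers is the separated molecules.

At B3LYP/def2-SVP the calculation gives 23.2 kcal/mol for the 3-pyridyl member and 21.9 kcal/mol for the 1,3-dioxolan-2-yl member; the gap is 1.3 kcal/mol, and the lower barrier is the 1,3-dioxolan-2-yl member's.

The 3-pyridyl member comes to a barrier of 17.1 kcal/mol at B3LYP-D3(BJ)/def2-SVP, the 1,3-dioxolan-2-yl member to one of 17.1 kcal/mol: the two are the same to the tenth, too close to call.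

The barriers move by -6.1 kcal/mol for the 3-pyridyl member and by -4.8 kcal/mol for the 1,3-dioxolan-2-yl member between B3LYP/def2-SVP and B3LYP-D3(BJ)/def2-SVP; the gap between the two, counted as the 1,3-dioxolan-2-yl member's barrier less the 3-pyridyl member's, changes from -1.3 kcal/mol to 0.0 kcal/mol, by 1.3 kcal/mol.

With 250 pairs of 226 reactions of this class counted, a barrier's move has a median size of 5.2 kcal/mol, a gap's move one of 0.6 kcal/mol, and eight of ten gaps move by no more than 1.2 kcal/mol; the order that is called at B3LYP/def2-SVP, in 144 pairs, stands at B3LYP-D3(BJ)/def2-SVP in 111, is turned round in none and is too close to call in 33; this pair is one of those counted.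

Where a further pair of the class comes in, the gap at B3LYP/def2-SVP carries over to B3LYP-D3(BJ)/def2-SVP as it is, within 1.2 kcal/mol in eight cases of ten; against a gap's 0.6 kcal/mol, a barrier's own median move is 5.2 kcal/mol: twice as much or more; how true either level is lies outside these numbers.

This pair's own move of the gap, 1.3 kcal/mol, lies beyond the 1.2 kcal/mol that covers eight cases of ten; the 1,3-dioxolan-2-yl member has the lower barrier at B3LYP/def2-SVP; at B3LYP-D3(BJ)/def2-SVP the two are too close to call.

How often such an estimate holds was counted on some computed cases of the class; for further cases it may hold less often.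

B3LYP-D3(BJ)/def2-SVP puts the barriers too low: on the same geometries ωB97M-V/def2-TZVP gives 26.4 kcal/mol for the 1,3-dioxolan-2-yl member and 26.2 kcal/mol for the 3-pyridyl member.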